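Start with the bonds: in `C[C:4](=[C:8]=O)/[CH:9]=[C:6](/C)O>>C[C@:4]12[C:8](=O)[C@H:9]1[C@@:6]2(C)O`, what has to be made and broken among C4, C6, C8 and C9? The class of this step gathers steps that start from one molecule, drawn from a public data set and recomputed alike, in each of which, as here, two carbon-carbon bonds form and two carbon-carbon double bonds become single bonds. Membership goes by the changing bonds and by which of them share an atom, not by what else the molecule bears; the largest member has 9 non-hydrogen atoms.

Read the reactant along its chain. C4 bears a methyl group and stands double-bonded to C8, and C8 carries a double bond to oxygen: that end of the molecule is a ketene. C4 is also joined to C9 by a single bond. C9 bears one hydrogen and stands double-bonded to C6, and C6 bears a methyl group and a hydroxyl group: that end is an enol. What must you make? C6-C4 forms, and C9-C8 forms. What do you lose? C4-C8 drops to a single bond, and C6-C9 drops to a single bond. As drawn, no bond breaks. And what do you get? The product has two three-membered carbon rings sharing C4-C9: one ring is C4, C8 and C9, the other C4, C6 and C9. C4 now bears four carbons, one of them its methyl group; C9 bears three carbons and its hydrogen; C6 bears two ring carbons, its methyl group and its hydroxyl group; C8 is a ring ketone carbon.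

Geometries from B3LYP-D3(BJ)/def2-SVP; on them electronic energies in the gas phase, barriers from the minimum at the reactant end of the path. +0.7 kcal/mol: by so much this step's barrier moves from B3LYP-D3(BJ)/def2-SVP, 60.5 kcal/mol, to ωB97M-V/def2-TZVP, 61.2 kcal/mol. Its class, 53 steps computed alike, has a median of +0.1 kcal/mol for that change, with eight of ten from -5.1 kcal/mol to +2.6 kcal/mol: this step lies inside that span. A small median move, +0.1 kcal/mol: the allowance is what to mind; take the barrier at B3LYP-D3(BJ)/def2-SVP of a next step computed alike and add the median of its class; the barrier at ωB97M-V/def2-TZVP should lie within 5.2 kcal/mol of that: of the steps counted, eight of ten or more bear that out. With nothing added this step's barriers at B3LYP-D3(BJ)/def2-SVP and at ωB97M-V/def2-TZVP lie 0.7 kcal/mol apart; adding the median gives 60.6 kcal/mol and leaves 0.6 kcal/mol: within the allowance. This step is itself among the 53 steps counted.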